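What can be trusted before any calculation? Only the drawing. The ether is `C/[CH:3]=[CH:6]/[CH2:2][O:5]/[CH:4]=[CH:7]\c1cccc(C#N)c1`. C3 carries a methyl group and is double-bonded to C6. C6 is joined to the methylene carbon C2, and C2 is bonded to the oxygen O5. On the other side of O5 stands C4, double-bonded to C7, and C7 carries a phenyl ring with a cyano group in the meta position. The drawing also fixes both double bonds: the methyl group on C3 stands trans to C2, and the ring on C7 stands cis to O5.

What has to happen to this molecule? The change is drawn as `C/[CH:3]=[CH:6]/[CH2:2][O:5]/[CH:4]=[CH:7]\c1cccc(C#N)c1>>C[C@@H:3]([CH:6]=[CH2:2])[C@H:7](c1cccc(C#N)c1)[CH:4]=[O:5]`. C7-C3 forms and O5-C2 breaks. C4-O5 rises to a double bond, and so does C2-C6, while C7-C4 and C6-C3 each drop to a single bond.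

Where, then, is the fork, if both paths change the same bonds? It lies in the shape of the ring of six reacting atoms at the transition state, chair on one path and boat on the other. The chair path ends in `C[C@@H:3]([CH:6]=[CH2:2])[C@H:7](c1cccc(C#N)c1)[CH:4]=[O:5]` and the boat path in `C[C@@H:3]([CH:6]=[CH2:2])[C@@H:7](c1cccc(C#N)c1)[CH:4]=[O:5]`, two aldehydes with the same connections that differ in the configuration drawn at C7.

Which shape goes with which barrier cannot be read off the drawing. One can only argue from the groups. The forecaster reasoned that the methyl group on C3 would sit pseudo-equatorial in the chair. It expected that group to be pushed into eclipsed contact with the other fragment in the boat. The forecaster thought that the ring on C7 would have to stand pseudo-axial in the chair and would lean over the reacting ring. It reasoned that this contact would narrow the margin of the chair. The boat should let the ring swing outward, but it should also suffer eclipsing of the two fragments. The forecaster expected that the chair path would have the lower barrier, and that the margin would be a reduced one.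

One convention comes first: unless something else is named, an energy here is an electronic energy at ωB97M-V/def2-TZVP on geometries from B3LYP-D3(BJ)/def2-SVP in the gas phase and a barrier is counted from the reactant at its lowest located minimum. For the ordering of the two barriers, the blind forecast that the chair path would have the lower barrier holds: the barrier in electronic energy above the reactant at its lowest located minimum at ωB97M-V/def2-TZVP//B3LYP-D3(BJ)/def2-SVP in the gas phase on the chair path, 30.2 kcal/mol, is lower than that on the boat path, 34.7 kcal/mol. The blind forecast of 3.0 kcal/mol for the gap by which the chair path would lie below the other, both barriers taken in electronic energy above the reactant at its lowest located minimum at ωB97M-V/def2-TZVP//B3LYP-D3(BJ)/def2-SVP in the gas phase, came out 1.5 kcal/mol too small, which counts as a hit.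

What, exactly, is the gap? The barrier in electronic energy above the reactant at its lowest located minimum at ωB97M-V/def2-TZVP//B3LYP-D3(BJ)/def2-SVP in the gas phase of the chair path lies 4.5 kcal/mol below that of the boat path, and the chair path is favoured over the boat path, of the paths computed.

A sceptic looks next at the far ends of the paths. Both paths start from one reactant, so only the product ends can differ. The reaction energy in electronic energy between the reactant and the product, each at its lowest located minimum at ωB97M-V/def2-TZVP//B3LYP-D3(BJ)/def2-SVP in the gas phase on the boat path, -12.3 kcal/mol, and that on the chair path, -12.3 kcal/mol, are about the same.

How far have the bonds changed at each saddle point? The measure has to be named before that can be answered: by bond order is meant the Wiberg bond order in the IAO basis, by charge the IAO charge, at B3LYP-D3(BJ)/def2-SVP. The transition state is central in both paths. Does the breaking of O5-C2 or the making of C7-C3 run ahead? O5-C2 is further along than C7-C3 at the chair transition state, and O5-C2 is further along than C7-C3 at the boat transition state.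

Do the two paths part company on the breaking bond? The share of its change in bond order that O5-C2 has made at the boat transition state, 71%, is larger than that at the chair transition state, 65%. And what of the forming bond and the charges on the reacting atoms? The two paths are about the same in the share of its change in bond order that C7-C3 has made, the charge on C7, the charge on O5, the charge on C2 and the charge on C3, all at the transition state.

One check remains, on the energies of the geometries themselves. The barrier in electronic energy above the reactant at its lowest located minimum at B3LYP-D3(BJ)/def2-SVP in the gas phase on the boat path, 27.5 kcal/mol, is higher than that on the chair path, 23.7 kcal/mol.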